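`CC[C:1]([CH2:9]C)([O-:2])[C:4](c1ccoc1)=[O:3]`

The bond to be made is C9-C4 and the bond to be broken is C1-C9 in the reaction `CC[C:1]([CH2:9]C)([O-:2])[C:4](c1ccoc1)=[O:3]>>CC[C:1](=[O:2])[C@:4](c1ccoc1)([CH2:9]C)[O-:3]`. The step drawn here, read from left to right, is an alpha-ketol rearrangement of an alkoxide, a carbon group passing from the carbinol carbon to the carbonyl carbon. On the left, C1 carries four groups: the oxygen O2 with the negative charge, two ethyl groups, and C4. C9 is the methylene carbon of one of these ethyl groups, bonded to a methyl group and to two hydrogens. C4 is a carbonyl carbon with three neighbours: O3, C1 and a ring carbon. The ring is five-membered and holds one oxygen atom, two bonds from the carbon that carries the side chain. On the right, C4 has four different neighbours: O3 with the negative charge, C1, the ring carbon and C9. C1 has three neighbours there: O2, C4 and the remaining ethyl group. In the drawing, O2-C1 rises to a double bond and C4-O3 drops to a single bond. Both sides bear one negative charge, and the ring is drawn alike on both sides. C1 and C4 are bonded on the left and on the right, and the ethyl group that holds C9 changes its carbon, from C1 to C4.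

What follows is electronic energy at B3LYP-D3(BJ)/ma-def2-SVP (with p functions on hydrogen) in a conductor-like polarizable continuum model of water, with each barrier counted from the minimum at the reactant end of the path, wherever nothing else is named; the geometries were optimised in that medium too. The bond orders are of Wiberg's kind, in the IAO basis and the charges are IAO charges. Along the path the bonds change in one stage. The atom to watch along the path is C9, with its distances to C1 and to C4. 1% into the stretch of the path in which the bonds change, the electronic energy at B3LYP-D3(BJ)/ma-def2-SVP (with p functions on hydrogen) in a conductor-like polarizable continuum model of water stands at 7.2 kcal/mol above the minimum at the reactant end of the path; C9-C4 is 2.34 Å long (bond order 0.04), C1-C9 is 1.64 Å long (0.86). Where does the transition state lie? The transition state is reached at 46% of the stretch of the path in which the bonds change. How far have the forming and breaking bonds come there? Early or late is judged here by the bond orders: on average the two forming and breaking bonds have come 48% of their way at the transition state (early under 40%, late over 60%), which makes it central; the place on the way, in per cent of the stretch, is a second measure. How high is the barrier at that transition state? The calculation gives a barrier that comes to 18.7 kcal/mol above the minimum at the reactant end of the path, in electronic energy at B3LYP-D3(BJ)/ma-def2-SVP (with p functions on hydrogen) in a conductor-like polarizable continuum model of water. Beside it stands a barrier that comes to 23.1 kcal/mol above the minimum at the reactant end of the path, in electronic energy at ωB97M-V/def2-TZVP//B3LYP-D3(BJ)/ma-def2-SVP (with p functions on hydrogen) in a conductor-like polarizable continuum model of water. Then C9 is again the atom to look at, with C4 and C1 as its partners in the changing bonds. 76% into the stretch of the path in which the bonds change, the electronic energy at B3LYP-D3(BJ)/ma-def2-SVP (with p functions on hydrogen) in a conductor-like polarizable continuum model of water stands at 12.1 kcal/mol above the minimum at the reactant end of the path; C9-C4 is 1.81 Å long (bond order 0.71), C1-C9 is 2.32 Å long (0.09). At 76% of that stretch the path is not yet at its end: the energy there lies 11.8 kcal/mol above the minimum at the product end of the path. The step has a reaction energy that comes to 0.3 kcal/mol between the minima at the two ends of the path, in electronic energy at B3LYP-D3(BJ)/ma-def2-SVP (with p functions on hydrogen) in a conductor-like polarizable continuum model of water.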